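Notes to self on the ring closure of `C/[C:9](N)=[C:3](\N)C[C:6](O)=[O:2]` to `C[C:9]1(N)[O:2][C:6]2(O)C[C:3]21N`.

Start with what sits where. C9 and C3 are the two ends of a carbon-carbon double bond. C9 carries a methyl group and an amino group. C3 carries an amino group and a methylene group, and that methylene leads to C6, the carbon of the carboxylic acid. C6 holds a hydroxyl group and is doubly bonded to O2. Only one carbon separates C3 from C6.

The bond changes as drawn: C6-C3 forms and C9-O2 forms. C3-C9 drops to a single bond and C6-O2 drops to a single bond. The four reacting atoms C9, O2, C6 and C3 make a four-membered ring. The methylene group is bonded to both C3 and C6. In the product these three carbons make a three-membered ring, fused to the four-membered ring. The product is bicyclic, made from an open chain.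

What would one expect from the structures alone? The forecaster reasoned that C3 should act as the nucleophilic end of an enamine toward the carbonyl carbon C6. It expected the carbon-carbon bond to come first, with positive charge building at C9 and negative charge at O2, and it expected O2 to close onto C9 afterwards. The forecaster thought the charge-separated arrangement would be no minimum of its own, so it expected one transition state but a path in two stages. The forecaster argued that the step should be strongly uphill, so the transition state should be late. The forecaster judged that the acid carbonyl would be a poor electrophile, that two small rings would have to close at once, and that charge separation would get no help from a solvent, so it expected a high barrier.

Conventions before any numbers. For the energies, barriers are counted from the minimum at the reactant end of the path; unless something else is named they are given in electronic energy, in the gas phase, at B3LYP-D3(BJ)/def2-SVP. For the bonds, by bond order is meant the Wiberg bond order in the IAO basis.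

Now walk the path from the reactant end. Near the start of the stretch, the thing to look at is how the two contacts of the future ring stand: 3% into the stretch of the path in which the bonds change, the electronic energy at B3LYP-D3(BJ)/def2-SVP in the gas phase stands at 30.8 kcal/mol above the minimum at the reactant end of the path; C6-C3 is 2.09 Å long (bond order 0.12), C9-O2 is 2.60 Å long (0.02).

Next, go beyond the top and check the same two contacts again, the oxygen end especially: 77% into that stretch the energy stands at 61.1 kcal/mol; C6-C3 is 1.51 Å long (bond order 0.85), C9-O2 is 1.91 Å long (0.50).

Where is the top between these two points? The calculation says that the transition state lies at 56% of the stretch of the path in which the bonds change. On its character: the blind forecast that the transition state would be late does not hold: judged by how far the bond changes have come, the transition state is central.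

How do the two new bonds share the work? The calculation finds that C6-C3 reaches half of its change at 37% of the stretch of the path in which the bonds change, while C9-O2 reaches half of its change at 69% of that stretch. On the sequence: the blind forecast that C6-C3 would change before C9-O2 along the path holds: along the path C9-O2 lags behind C6-C3. On the shape of the path: the forecast that the path would run in two stages does not hold: along the path the bonds change in one stage.

Finally the height. The calculation gives a 64.5 kcal/mol barrier in electronic energy above the minimum at the reactant end of the path at B3LYP-D3(BJ)/def2-SVP in the gas phase. The single point on the same geometry gives a 62.8 kcal/mol barrier in electronic energy above the minimum at the reactant end of the path at ωB97M-V/def2-TZVP//B3LYP-D3(BJ)/def2-SVP in the gas phase. On the height: the blind forecast of 48.0 kcal/mol for the barrier in electronic energy above the minimum at the reactant end of the path at B3LYP-D3(BJ)/def2-SVP in the gas phase came out 16.5 kcal/mol too low.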